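`O=C(C(F)(F)F)[C@@H:10]1[CH2:4][C@@H:7]2[CH:3]=[CH:2][C@H:6]1[CH:8]=[CH:9]2>>O=C(C(F)(F)F)[CH:10]=[CH2:4].[cH:7]1[cH:3][cH:2][cH:6][cH:8][cH:9]1`

`FC(F)(F)[C@H:10]1[CH2:4][C@H:7]2[CH:3]=[CH:2][C@@H:6]1[CH:8]=[CH:9]2>>FC(F)(F)[CH:10]=[CH2:4].[cH:7]1[cH:3][cH:2][cH:6][cH:8][cH:9]1`

As drawn, from left to right, either reaction is a retro-Diels-Alder loss of an alkene from a bicyclooctadiene to an arene.

The single change between the two structures is the group on C10: the trifluoroacetyl member carries there a carbonyl carbon bearing three fluorines on its neighbouring carbon, and the trifluoromethyl member carries a carbon with three fluorines directly. The rest of the drawing is the same in both reactants. The bridgehead atoms C7 and C6 are joined by three bridges: C3 and C2, linked by a double bond; C9 and C8, linked by a double bond; and the saturated bridge of C4 and C10. In both reactions two bonds break, C7-C4 and C6-C10, and no new bond forms between atoms that were apart. C10-C4 rises to a double bond. The bonds C7-C3, C7-C9, C2-C6 and C6-C8, drawn single in the reactants, and C3-C2 and C8-C9, drawn double, become ring bonds of benzene. The changed group thus stands on a reacting atom: C10 is an end of the breaking bond C6-C10 and of the new double bond. The products are benzene, with the ring atoms C7, C3, C2, C6, C8 and C9, and an alkene in which C10 bears the group and one hydrogen and C4 is a methylene end.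

At 1.0 kcal/mol or less a gap counts as too close to call; the two barriers have the same kind of zero: the reactant at its lowest located minimum; each structure is optimised at B3LYP-D3(BJ)/def2-SVP, and the harmonic frequencies are computed on it at the same level; the numbers compared are barriers at B3LYP-D3(BJ)/def2-SVP in the gas phase; a free energy here means 298.15 K and an ideal gas at 1 atm for every molecule.

In electronic energy the calculation gives 18.2 kcal/mol for the trifluoroacetyl member and 28.4 kcal/mol for the trifluoromethyl member; the trifluoroacetyl member's is the lower by 10.2 kcal/mol.

For the trifluoroacetyl member the barrier in free energy is 16.0 kcal/mol, for the trifluoromethyl member it is 25.4 kcal/mol; between the two lies a gap of 9.4 kcal/mol, the trifluoroacetyl member being the lower.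

The trifluoroacetyl member's barrier moves by -2.2 kcal/mol from electronic energy to free energy, the trifluoromethyl member's by -3.0 kcal/mol; the trifluoromethyl member's barrier less the trifluoroacetyl member's makes a gap of +10.2 kcal/mol before the change and of +9.4 kcal/mol after, a move of 0.8 kcal/mol.

With 130 pairs of 110 reactions of this class counted, the median size of a barrier's move is 2.9 kcal/mol, that of a gap's move 0.2 kcal/mol; 0.6 kcal/mol or less is the move of eight gaps in ten; where the gap is called in electronic energy, in 61 pairs, the order holds in free energy in 60, turns in none and is too close to call in 1; the class's count takes in this pair too.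

Should a further pair of this class come up, take the gap in electronic energy as the estimate of the gap in free energy, usually to within 0.6 kcal/mol; a single barrier is another matter: its median move, 2.9 kcal/mol, is at least twice the gap's, 0.2 kcal/mol; these numbers leave aside how near the harmonic treatment comes to the truth.

The gap of this pair moves by 0.8 kcal/mol, which lies beyond the 0.6 kcal/mol that covers eight cases of ten; and the order stands: the lower barrier is the trifluoroacetyl member's in electronic energy and in free energy.

How often such an estimate holds was counted on some computed cases of the class; for further cases it may hold less often.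

On the same geometries the more reliable ωB97M-V/def2-TZVP gives electronic barriers of 26.8 kcal/mol for the trifluoroacetyl member and 35.1 kcal/mol for the trifluoromethyl member.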